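What could the forecaster see, and what was hidden from it? It saw the reactant `[H]/N=[CH:5]\[N:1](O)/[C:9](C)=[N:6]\[H]`, the product `[H]/N=[CH:5]\[NH:6]/[C:9](C)=[N:1]/O`, the list of changing bonds, the method and the medium. It saw no number of the calculation.

What do the drawn structures fix? In the reactant, N1 bears the hydroxyl group and is bonded to both C5 and C9. N6 is the imine nitrogen on C9, and C9 also bears the methyl group. In the product, C5 is bonded to N6. Between the two pictures C5-N6 forms and N1-C5 breaks. N1-C9 rises to a double bond, and C9-N6 drops to a single bond. The reacting atoms N1, C9, N6 and C5 make a ring of four atoms at the saddle point.

How did the forecast run from there? The forecaster pictured the lone pair of N6 attacking C5 while C5 still held on to N1. It reasoned that a four-membered ring with poor angles would be costly. It thought that the conjugation of the amidine unit would be partly lost and that C5 would have to carry two partial bonds at once. The hydroxyl group on N1 was expected to give some help by making N1 a better leaving group. The forecaster argued that a product judged more stable and an accessible C5 should keep the transition state from being late. It reasoned that a bridging carbon would need two partial bonds of comparable length, so it guessed a central transition state. The forming bond was expected to be a little longer than the breaking one.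

What has to be known about the geometry? The saddle point shows lengths of 1.83 Å for C5-N6 and 1.82 Å for N1-C5 at the transition state. How far has each bond changed? A definition comes before any answer: by bond order is meant the Wiberg bond order in the IAO basis, by charge the IAO charge, at B3LYP-D3(BJ)/def2-SVP on the data set's geometries. The calculation then gives a C5-N6 bond order of 0.51 at the transition state and an N1-C5 bond order of 0.52. Within the amidine unit it gives an N1-C9 bond order of 1.38 and a C9-N6 bond order of 1.48. On the share of change: C5-N6 stands at 44% of its change in bond order, and N1-C5 stands at 53% of its change in bond order. For the pair, on average the two forming and breaking bonds stand at 49% of their change in bond order.

How high is the barrier, and by which convention is it counted? Here energies are given in electronic energy at B3LYP-D3/TZVP in the gas phase, unless something else is named, and a barrier is counted from the reactant as the data set optimised it on its own. The energies are the RGD1 data set's own, at B3LYP-D3/TZVP; the set assigned the saddle point to this reaction with a trained classifier and reports no path followed from it at a DFT level; bond orders and charges are ours, at B3LYP-D3(BJ)/def2-SVP on the data set's geometries. The calculation gives a barrier of 43.0 kcal/mol in electronic energy at B3LYP-D3/TZVP in the gas phase (above the reactant as the data set optimised it on its own). For the balance between the two sides it gives a reaction energy of -6.8 kcal/mol in electronic energy at B3LYP-D3/TZVP in the gas phase (between the molecules of the two sides, each as the data set optimised it on its own). The way back has a 49.8 kcal/mol reverse barrier in electronic energy at B3LYP-D3/TZVP in the gas phase (above the product as the data set optimised it on its own).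

Now the verdicts, item by item. On the energy, the blind forecast of 36.0 kcal/mol for the barrier in electronic energy at B3LYP-D3/TZVP in the gas phase (above the reactant as the data set optimised it on its own) came out 7.0 kcal/mol too low. On the place of the saddle point, the blind forecast that the transition state would be central holds: the saddle point is central. On the new bond, the blind forecast of 1.95 Å for C5-N6 at the transition state came out 0.12 Å too long, which counts as a hit. On the bond that breaks, the forecast of 1.90 Å for N1-C5 came out 0.08 Å too long, which counts as a hit.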